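At the reactant end of the path, before any bond has started to change, the reaction stands as drawn: `O=[c:4]1[o:7][c:6](-c2ccc(-c3ncco3)cc2)[n:8][s:2]1>>O=[C:4]=[O:7].c1coc(-c2ccc([C:6]#[N+:8][S-:2])cc2)n1`. As drawn, from left to right, this step is a loss of carbon dioxide from a 1,3,4-oxathiazol-2-one to a nitrile sulfide. The reactant is `O=[c:4]1[o:7][c:6](-c2ccc(-c3ncco3)cc2)[n:8][s:2]1`, a neutral molecule built from three rings joined in a row. The heterocycle at one end of that row has five ring atoms. Going round it, the atoms are C4, O7, C6, N8 and S2, and S2 closes the ring back onto C4. C4 is a carbonyl carbon: it bears an exocyclic oxygen, which carries no label, and its two ring neighbours are S2 and O7. C6 stands between O7 and N8, and its link to N8 is a double bond once the ring is written with localised bonds. C6 also bears the one substituent of this heterocycle, a benzene ring. The para position of that benzene ring carries an oxazole ring, attached through the oxazole carbon that lies between its nitrogen and its oxygen. N8 and S2 bear no substituent.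

Two bonds break in this step. C6-O7 breaks, and S2-C4 breaks. The two cuts lie on opposite sides of the ring, so it opens and two molecules leave the step. One is `O=[C:4]=[O:7]`, carbon dioxide, made of C4, O7 and the exocyclic oxygen. In it, C4-O7 rises to a double bond. The other is `c1coc(-c2ccc([C:6]#[N+:8][S-:2])cc2)n1`, the nitrile sulfide. In it, C6-N8 rises to a triple bond, N8 carries a formal positive charge and S2 a formal negative charge. The nitrogen-sulfur bond stays in place from one side of the reaction to the other, drawn single on both. No bond forms between atoms that were apart in the reactant: the two remaining changes are gains in order along links already present. C6 keeps its benzene ring, and the benzene ring keeps its oxazole ring, both drawn alike on the two sides of the reaction.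

A bond's progress is the share made of its change in Wiberg bond order from end to end of the path; the energies, electronic, in the gas phase, at B3LYP-D3(BJ)/def2-SVP, count from the minimum at the reactant end of the path. The barrier comes to 33.8 kcal/mol, the reaction energy to +8.3 kcal/mol. At the saddle point C6-O7 measures 2.05 Å (bond order 0.27) and S2-C4 measures 2.20 Å (bond order 0.52). There the two breaking bonds have come 62% of their way on the mean; in its class, 44 steps computed alike, the median is 62% and eight of ten lie between 61% and 63%: this step lies at that median. Of these steps the half with a reaction energy of +8.6 kcal/mol or under has its saddle points at a median of 62%, the other half at 62%: within a point of each other: in this class the two halves do not part; this step is of the less uphill half. Three classes computed alike, in the order of their median reaction energies, each with that median and with the median of how far the bonds have come at its saddle points: a diimide reduction of an alkyne, 67 steps: -89.5 kcal/mol, 15%; a 6 pi electrocyclic ring closure, 174 steps: -22.7 kcal/mol, 40%; this step's class, 44 steps: +8.6 kcal/mol, 62%. In 100 of every 100 steps of this step's class the bond that stands in C6-O7's place is further along at the saddle point than the one in S2-C4's, in 0 the other way round; in 0 the two are level or no call can be made; in this step C6-O7 is the further along. Within one point of the median of this step's class: there lie eight of ten or more of its steps, and so much a next step of the class has to allow for. On the same geometries the more reliable ωB97M-V/def2-TZVP gives this step a barrier of 41.7 kcal/mol and a reaction energy of +17.5 kcal/mol. At ωB97M-V/def2-TZVP the median reaction energy for this step's class would be about +18 kcal/mol in place of +8.6 kcal/mol.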